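`CC[C@:7]12C(C)=[CH:1][C@H:8]([N:4]=[N:6]1)[N:10]=[N:3]2`

C7-N3 and N10-C8 are the two bonds that have to break in `CC[C@:7]12C(C)=[CH:1][C@H:8]([N:4]=[N:6]1)[N:10]=[N:3]2>>CC[c:7]1c(C)[cH:1][cH:8][n:4][n:6]1.[N:10]#[N:3]`, and the drawing marks no bond as forming. N3 and N10 are drawn as a double-bonded bridge between C7 and C8, and on the right they stand apart as a triple-bonded molecule. C7, the carbon with the methyl group, C1, C8, N4 and N6 remain as one six-membered ring, with the ethyl group still on C7.

As drawn, from left to right, this step is a retro-Diels-Alder loss of dinitrogen from the bicyclic adduct of an azine and an alkyne.

The saddle point and the minima on both sides were optimised at B3LYP-D3(BJ)/def2-SVP in the gas phase, and every further level here is a single point on those structures. Three questions are open. How high does the saddle point stand above the bicyclic reactant? How much energy separates the two sides? How far do these two numbers differ from one level to the next?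

The setting, unless another is named: electronic energy, B3LYP-D3(BJ)/def2-SVP, the gas phase, with a barrier measured from the reactant at its lowest located minimum.

What does the level of the geometry itself say? The calculation finds a 1.1 kcal/mol barrier above the reactant at its lowest located minimum, in electronic energy at B3LYP-D3(BJ)/def2-SVP in the gas phase. For the whole step it has a -59.2 kcal/mol reaction energy between the separate, relaxed molecules of the two sides, in electronic energy at B3LYP-D3(BJ)/def2-SVP in the gas phase.

What happens when the functional stays and the basis set changes? This single point gives a 1.0 kcal/mol barrier above the reactant at its lowest located minimum, in electronic energy at B3LYP-D3(BJ)/6-31G(d)//B3LYP-D3(BJ)/def2-SVP in the gas phase. The two sides are then separated by a -57.2 kcal/mol reaction energy between the separate, relaxed molecules of the two sides, in electronic energy at B3LYP-D3(BJ)/6-31G(d)//B3LYP-D3(BJ)/def2-SVP in the gas phase. In electronic energy in the gas phase, the change from B3LYP-D3(BJ)/def2-SVP to B3LYP-D3(BJ)/6-31G(d)//B3LYP-D3(BJ)/def2-SVP moves the barrier, counted from the reactant at its lowest located minimum, by 0.1 kcal/mol: the two values count as about the same.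

What does a second functional say, beginning on that same basis set? Here the saddle point comes out at a 1.8 kcal/mol barrier above the reactant at its lowest located minimum, in electronic energy at M06-2X/6-31G(d)//B3LYP-D3(BJ)/def2-SVP in the gas phase. The step as a whole stands at a -58.4 kcal/mol reaction energy between the separate, relaxed molecules of the two sides, in electronic energy at M06-2X/6-31G(d)//B3LYP-D3(BJ)/def2-SVP in the gas phase. In electronic energy in the gas phase, the change from B3LYP-D3(BJ)/def2-SVP to M06-2X/6-31G(d)//B3LYP-D3(BJ)/def2-SVP moves the barrier, counted from the reactant at its lowest located minimum, by 0.7 kcal/mol: the two values count as about the same.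

And with this second functional on a further basis set? On those same geometries, the calculation yields a 1.6 kcal/mol barrier above the reactant at its lowest located minimum, in electronic energy at M06-2X/6-311+G(d,p)//B3LYP-D3(BJ)/def2-SVP in the gas phase. Between the two sides it places a -61.2 kcal/mol reaction energy between the separate, relaxed molecules of the two sides, in electronic energy at M06-2X/6-311+G(d,p)//B3LYP-D3(BJ)/def2-SVP in the gas phase. In electronic energy in the gas phase, the change from B3LYP-D3(BJ)/def2-SVP to M06-2X/6-311+G(d,p)//B3LYP-D3(BJ)/def2-SVP moves the barrier, counted from the reactant at its lowest located minimum, by 0.5 kcal/mol: the two values count as about the same.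

A third functional keeps the basis set of the geometry, so what does that single point say? It has a 2.3 kcal/mol barrier above the reactant at its lowest located minimum, in electronic energy at PBE0-D3(BJ)/def2-SVP//B3LYP-D3(BJ)/def2-SVP in the gas phase. For the step it gives a -51.7 kcal/mol reaction energy between the separate, relaxed molecules of the two sides, in electronic energy at PBE0-D3(BJ)/def2-SVP//B3LYP-D3(BJ)/def2-SVP in the gas phase. In electronic energy in the gas phase, the change from B3LYP-D3(BJ)/def2-SVP to PBE0-D3(BJ)/def2-SVP//B3LYP-D3(BJ)/def2-SVP raises the barrier, counted from the reactant at its lowest located minimum, by 1.2 kcal/mol.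

One level remains, with its own functional and its own basis set. What are its two numbers? The saddle point stands at a 1.9 kcal/mol barrier above the reactant at its lowest located minimum, in electronic energy at ωB97M-V/def2-TZVP//B3LYP-D3(BJ)/def2-SVP in the gas phase. The two sides are separated by a -61.2 kcal/mol reaction energy between the separate, relaxed molecules of the two sides, in electronic energy at ωB97M-V/def2-TZVP//B3LYP-D3(BJ)/def2-SVP in the gas phase. In electronic energy in the gas phase, the change from B3LYP-D3(BJ)/def2-SVP to ωB97M-V/def2-TZVP//B3LYP-D3(BJ)/def2-SVP moves the barrier, counted from the reactant at its lowest located minimum, by 0.8 kcal/mol: the two values count as about the same.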